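What exactly comes apart in this ring, and what stands on each side of the step?

Start at the sulfur: in the reaction `COC(=O)O[C:2]1=[CH:6][CH:9]=[C:5](C)[CH2:8][S:7](=O)(=O)[CH2:4]1>>COC(=O)O[C:2](/[CH:6]=[CH:9]\[C:5](C)=[CH2:8])=[CH2:4].O=[S:7]=O`, S7 carries two oxo oxygens and stands between two methylene carbons, C8 and C4. C4 is bonded to C2, which bears the oxygen of a methyl carbonate group, and C8 is bonded to C5, which bears a methyl group.

The step drawn here, read from left to right, is a cheletropic loss of sulfur dioxide from a 2,7-dihydrothiepine 1,1-dioxide to a hexa-1,3,5-triene whose middle double bond is cis along the chain.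

The reactant `COC(=O)O[C:2]1=[CH:6][CH:9]=[C:5](C)[CH2:8][S:7](=O)(=O)[CH2:4]1` is a seven-membered ring of six carbons and one sulfur. Its two ring double bonds lie between C2 and C6 and between C9 and C5, and C6 and C9, each with one hydrogen, are joined by a single bond.

The product side holds two molecules. One is the open chain `[CH2:8]=[C:5](C)/[CH:9]=[CH:6]\[C:2](=[CH2:4])OC(=O)OC`, six carbons in the sequence C4, C2, C6, C9, C5, C8, with methylene ends at C4 and C8, the carbonate oxygen on C2 and the methyl group on C5. The other is sulfur dioxide, `O=[S:7]=O`, made of S7 and its two oxygens.

Two bonds break, C8-S7 and C4-S7, and the ring is gone with them. C2-C4 rises to a double bond at one end of the chain, and C8-C5 rises to a double bond at the other. C9-C6 rises to a double bond in the middle of the chain. C5-C9 drops to a single bond, and C6-C2 drops to a single bond.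

By reaction energy is meant the difference between the separate, relaxed molecules of the two sides; the comparison is of electronic energies in the gas phase; the two levels differ in how the energy is computed, not in the structures: the geometries are those of B3LYP-D3(BJ)/def2-SVP.

For this step the calculation gives a reaction energy of 11.3 kcal/mol at B3LYP/def2-SVP and of 19.1 kcal/mol at B3LYP-D3(BJ)/def2-SVP; the shift is +7.8 kcal/mol.

Over 137 counted steps of this class, the median shift is +8.9 kcal/mol, with eight of ten between +8.4 kcal/mol and +9.9 kcal/mol; among those counted, this step lies under that span.

With a further step of this class in hand, the estimate of the reaction energy at B3LYP-D3(BJ)/def2-SVP is the value at B3LYP/def2-SVP plus 8.9 kcal/mol, usually to within 1.0 kcal/mol (how far that span reaches from its median); the margin is on the shift between the two levels alone, not on how accurate either level is.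

On this step: 11.3 kcal/mol plus 8.9 kcal/mol gives 20.2 kcal/mol, against 19.1 kcal/mol at B3LYP-D3(BJ)/def2-SVP; the difference, 1.1 kcal/mol, is outside the margin.

How often such an estimate holds was counted on some computed cases of the class; for further cases it may hold less often.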